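`Brc1cc[c:6]([O:5]/[CH:7]=[N:4]/c2ccccc2)cc1`

C6-N4 is the bond to form and C6-O5 is the bond to break in `Brc1cc[c:6]([O:5]/[CH:7]=[N:4]/c2ccccc2)cc1>>Brc1cc[c:6]([N:4](c2ccccc2)[CH:7]=[O:5])cc1`. As drawn, from left to right, this step is a Chapman rearrangement.

The reactant `Brc1cc[c:6]([O:5]/[CH:7]=[N:4]/c2ccccc2)cc1` holds two benzene rings, each of six carbons, joined by a chain of three atoms: O5, C7 and N4. One ring carries a bromine and the other carries nothing beyond the chain. In the brominated ring, C6 is the ring carbon that bears O5, and the bromine stands para to it, on the ring carbon across from C6. O5 has two neighbours, C6 and C7, with a single bond to each. C7 has three neighbours: O5, N4 and one hydrogen. Its bond to N4 is drawn double and its bond to O5 single. N4 has two neighbours, C7 and the ipso carbon of the plain phenyl ring, and it bears no hydrogen. No atom carries a formal charge.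

Four atoms take part in the change: C6, O5, C7 and N4. O5 and N4 are both bonded to C7, so the two atoms that exchange C6 are neighbours of the same carbon. C6-O5 breaks and C6-N4 forms, which transfers the brominated ring from oxygen to nitrogen through C6. In the same step, O5-C7 rises to a double bond and C7-N4 drops to a single bond. The bromine, the hydrogen on C7 and the phenyl ring on N4 keep their places, and reactant and product are isomers.

The product `[O:5]=[CH:7][N:4](c1ccccc1)[c:6]1ccc(Br)cc1` is a formamide: N4 now bears two aryl rings and C7, while O5 is the carbonyl oxygen on C7.

Both barriers count from the reactant at its lowest located minimum, at B3LYP-D3(BJ)/def2-SVP, with geometries and harmonic frequencies of that level, as an ideal gas at 298.15 K and 1 atm; in this class one molecule passes through the saddle point. From electronic to Gibbs free energy a barrier adds three changes: zero-point energy, thermal enthalpy, and entropy times minus the temperature. A correction of -1.6 kcal/mol leads from 44.5 kcal/mol in electronic energy to 42.9 kcal/mol in free energy. 127 reactions of the class are counted: their median correction is -1.0 kcal/mol, and four of five run from -1.7 kcal/mol to -0.5 kcal/mol; here it lies inside that range. What to try on a further reaction of the class: take off 1.0 kcal/mol, allow a margin of 0.7 kcal/mol; at least four cases in five stayed inside that. Here: 44.5 kcal/mol less 1.0 kcal/mol leaves 43.5 kcal/mol, against 42.9 kcal/mol computed: 0.6 kcal/mol apart, inside the margin.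

How often such an estimate holds was counted on some computed cases of the class; for further cases it may hold less often.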